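In this drawing a trimethylsilyl group stands on one end of the azide, and a methyl group and an aldehyde group stand on the inner carbon of the alkene: `C[Si](C)(C)[N:2]=[N+:3]=[N-:7].C[C:8](C=O)=[CH2:4]>>C[Si](C)(C)[N:2]1[N:3]=[N:7][CH2:4][C@:8]1(C)C=O`. As drawn, from left to right, this step is a 1,3-dipolar cycloaddition of an azide to an alkene.

The azide is trimethylsilyl azide, `C[Si](C)(C)[N:2]=[N+:3]=[N-:7]`, a chain of three nitrogens, N2, N3 and N7, with silicon bonded to N2. As drawn, N3 carries the formal plus charge and N7 the formal minus charge. N7 is the terminal atom of the chain and carries no substituent. The alkene is methacrolein, `[CH2:4]=[C:8](C)C=O`, with its double bond between C8 and C4. C4 is a plain methylene end with two hydrogens. C8 carries no hydrogen: its other two bonds go to the methyl group and to the aldehyde carbon, which puts the aldehyde right next to a reacting atom.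

Two bonds form. N2-C8 joins the silylated nitrogen to the substituted alkene carbon, and N7-C4 joins the terminal nitrogen to the methylene end. C8-C4 drops to a single bond, and N2-N3 drops to a single bond. N3-N7 is drawn as a double bond on each side of the arrow, and the formal charges on N3 and N7 are absent from the product.

The product, `C[C@:8]1(C=O)[CH2:4][N:7]=[N:3][N:2]1[Si](C)(C)C`, is a neutral five-membered ring of N2, N3, N7, C4 and C8. N2 now bears silicon and two ring neighbours, and C8 bears four different groups: N2, C4, the methyl group and the aldehyde group. It is drawn as a single stereocentre.

Counted from the separated molecules: electronic energies, gas phase, geometries from B3LYP-D3(BJ)/def2-SVP throughout. This step's barrier is 22.7 kcal/mol at B3LYP/def2-SVP and 13.0 kcal/mol at B3LYP-D3(BJ)/def2-SVP: it moves by -9.7 kcal/mol. Its class, 443 steps computed alike, has a median of -7.8 kcal/mol for that change, with eight of ten from -9.4 kcal/mol to -6.3 kcal/mol: this step lies under the lower end of that span. The barrier at B3LYP/def2-SVP with the class's median added came within 1.6 kcal/mol of the barrier at B3LYP-D3(BJ)/def2-SVP in eight of ten or more of these steps: allow for as much on a next step of the class. For this step the sum did not come within the allowance: 14.9 kcal/mol, 1.9 kcal/mol from its barrier at B3LYP-D3(BJ)/def2-SVP.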